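I start with what is drawn. The diene is `C=C/C=C/Cl`, with labels `Cl/[CH:3]=[CH:9]/[CH:8]=[CH2:1]`. Chlorine sits on C3, and C1 is a plain methylene end. The other molecule is `N#C/[CH:4]=[CH:6]\C#N`, and each of its reacting carbons, C4 and C6, bears one cyano group. C1-C4 forms and C3-C6 forms. C8-C9 rises to a double bond. C1-C8, C9-C3 and C4-C6 each drop to a single bond. The product is `N#C[C@@H]1[C@H](Cl)C=CC[C@@H]1C#N`, a six-membered carbon ring. The transition state is the endo one.

How high is the climb? The forecaster reasoned that the two cyano groups would make the alkene a good partner for an ordinary diene. It thought the chlorine would change the diene only weakly. From that it expected a moderate barrier. For the energy of reaction, the forecaster reasoned that trading two pi bonds for two sigma bonds should release a lot, and it expected the neighbouring substituents on the ring to take some of that back.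

Now I need a convention: unless something else is named, an energy here is an electronic energy at ωB97M-V/def2-TZVP on geometries from B3LYP-D3(BJ)/def2-SVP in the gas phase, and a barrier is counted from the separated molecules. With that fixed, I find an 18.0 kcal/mol barrier in electronic energy above the separated molecules at ωB97M-V/def2-TZVP//B3LYP-D3(BJ)/def2-SVP in the gas phase. The blind forecast of 18.0 kcal/mol for the barrier in electronic energy above the separated molecules at ωB97M-V/def2-TZVP//B3LYP-D3(BJ)/def2-SVP in the gas phase was exactly right, which counts as a hit. On the other side of the hill lies the product, and the blind forecast of -36.0 kcal/mol for the reaction energy in electronic energy between the separate, relaxed molecules of the two sides at ωB97M-V/def2-TZVP//B3LYP-D3(BJ)/def2-SVP in the gas phase was 10.4 kcal/mol too high.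

That was one way to quote the barrier. I go on through the kinds of energy. Zero-point energy comes next: going from electronic energy to electronic energy with zero-point energy at B3LYP-D3(BJ)/def2-SVP in the gas phase raises the barrier, counted from the separated molecules, by 1.7 kcal/mol. The enthalpy of activation is the enthalpy of the saddle point minus that of the starting molecules, thermal terms included. Here going from electronic energy to enthalpy at B3LYP-D3(BJ)/def2-SVP in the gas phase moves the barrier, counted from the separated molecules, by 0.9 kcal/mol, which counts as about the same. Then free energy, where the same saddle point shows a 32.6 kcal/mol barrier in free energy (harmonic, 1 atm) above the separated molecules at ωB97M-V/def2-TZVP//B3LYP-D3(BJ)/def2-SVP in the gas phase. I change the treatment of the low modes and get a 33.1 kcal/mol barrier in free energy (low modes after Grimme, 1 atm) above the separated molecules at ωB97M-V/def2-TZVP//B3LYP-D3(BJ)/def2-SVP in the gas phase. I change the standard state as well and arrive at a 31.2 kcal/mol barrier in free energy (low modes after Grimme, 1 M) above the separated molecules at ωB97M-V/def2-TZVP//B3LYP-D3(BJ)/def2-SVP in the gas phase.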